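The forecaster saw the two drawn structures, the list of bonds that change, the level of theory and the medium; it saw no energy, no length and no bond order. The reactant is `C/[CH:4]=[CH:9]\[C:3](C)(N)[CH:8]=O`. Its quaternary carbon C3 carries a methyl group, an amino group, the formyl carbon C8 and the alkene carbon C9, and C9 is doubly bonded to C4, which bears a methyl group of its own. The product is `C[CH:4]([CH:8]=O)/[CH:9]=[C:3](/C)N`. Here the formyl carbon C8 sits on C4, and the double bond lies between C9 and C3, next to the amino group. Read off the drawings, C3-C8 breaks and C4-C8 forms. C3-C9 rises to a double bond, and C4-C9 drops to a single bond. The formyl group therefore moves from one end of a three-carbon unit to the other, and the reacting atoms C3, C9, C4 and C8 form a ring of four atoms at the transition state.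

The forecaster reasoned that such a shift of an acyl group is orbitally disfavoured and should in itself demand a high barrier. It reasoned that positive character would develop in the three-carbon unit as the bond to the leaving formyl carbon stretches, and that the nitrogen lone pair on C3 would delocalise into it. The amino group was therefore expected to bring the barrier down, and the methyl group on C3 was expected to help a little in the same sense. The forecaster pictured the migrating carbon bridging the two termini, so both distances to C8 should be well beyond those of ordinary single bonds. The forecaster thought that the product would be the more stable side, since its new double bond would be conjugated with nitrogen. From this it inferred that the breaking bond should be stretched to a shorter distance than the length of the forming one. The position of the transition state along the path was guessed to be central.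

The geometry of the saddle point comes before its height. The bond that is given up starts as C3-C8 at 1.54 Å at the reactant end of the path, and the optimised saddle point has C3-C8 at 2.12 Å at the transition state. On this breaking bond, the forecast of 2.25 Å for C3-C8 came out 0.13 Å too long, which counts as a hit. The new bond, which ends as C4-C8 at 1.52 Å at the product end of the path, appears in the same structure as C4-C8 at 2.20 Å at the transition state. The forecast of 2.40 Å for C4-C8 came out 0.20 Å too long.

How far each bond has come is a matter of bond orders; the bond orders are of Wiberg's kind, in the IAO basis and the charges are IAO charges, at B3LYP-D3(BJ)/def2-SVP. The migrating carbon is held by C3-C8 with a bond order of 0.27 at the transition state and C4-C8 with a bond order of 0.31. The carbon chain beneath it has C3-C9 with a bond order of 1.13 and C4-C9 with a bond order of 1.17. Expressed as progress, C3-C8 stands at 72% of its change in bond order, whereas C4-C8 stands at 31% of its change in bond order. For the pair, the two forming and breaking bonds have made 52% of their change in bond order on average. Regarding the place of the saddle point on the path, the blind forecast that the transition state would be central holds: the saddle point is central.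

The remaining question is how high this four-atom arrangement lies. For the energies, what follows is electronic energy at ωB97M-V/def2-TZVP on geometries from B3LYP-D3(BJ)/def2-SVP in the gas phase wherever nothing else is named, with each barrier counted from the minimum at the reactant end of the path. Between the two ends of the path the calculation gives a reaction energy in electronic energy between the minima at the two ends of the path at ωB97M-V/def2-TZVP//B3LYP-D3(BJ)/def2-SVP in the gas phase that comes to -7.2 kcal/mol. The climb to the saddle point comes out as a 51.1 kcal/mol barrier in electronic energy above the minimum at the reactant end of the path at ωB97M-V/def2-TZVP//B3LYP-D3(BJ)/def2-SVP in the gas phase. As to this height, the blind forecast of 38.0 kcal/mol for the barrier in electronic energy above the minimum at the reactant end of the path at ωB97M-V/def2-TZVP//B3LYP-D3(BJ)/def2-SVP in the gas phase came out 13.1 kcal/mol too low.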